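How high is the barrier for this step? The drawing first: `[Pd+:3]<-1([CH2:1][CH2:5]c2c([C@H]3OC(NC3=O)=O)c(ccc2)O/C=C/C)<-[P:6](c2c(cccc2)[P:4]1(C)C)(C)C>>[PdH+:3]<-1<-2(<-[P:6](C)(C)c3ccccc3[P:4]1(C)C)<-[CH:5](c1cccc(c1[C@H]1OC(NC1=O)=O)O/C=C/C)=[CH2:1]2`. Behind both geometries and energies stands OrbMol v2, which is a neural network potential. On the left, Pd3 holds a chain through C1, and C5 carries an aromatic ring. That ring bears a five-membered ring of oxygen, nitrogen and carbonyl carbons at the carbon beside the attachment, and a propenyl ether at the next carbon along, meta to the attachment. The stereocentre in the five-membered ring sits outside the action. The step is the loss of a beta hydrogen from a cationic palladium alkyl to the metal. In the starting complex Pd3 bears bis(dimethylphosphino)benzene, and the system is a cation with one charge, computed without a counterion. On the right, C1 and C5 sit together on the metal, with H5 beside them. By the drawing, Pd3-H5 forms, and C5-H5 breaks; C5 joins Pd3 as part of the bound alkene.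

Now for what the drawing leaves open. Does the start hold a contact that goes undrawn? At the start H5 and C5 are held by Pd3 in an agostic contact that is not drawn. Which atom stands across the metal from which? At the start C1 stands across Pd3 from P6, at the end the former H5 from P4, and no rearranged form was examined.

How far does H5 travel along the way? C5-H5 is 1.16 Å in the reactant form and 1.71 Å at the saddle, and at the saddle point Pd3-H5 is 1.59 Å, in the product form 1.58 Å. Does the chain tighten onto the metal or slip away from it? In the reactant form Pd3-C5 is 2.37 Å, at the saddle point 2.27 Å. Pd3-C1 moves from 2.03 Å in the reactant form to 2.15 Å at the transition state and to 2.28 Å in the product form. C1-C5 runs from 1.51 Å through 1.41 Å at the saddle point to 1.37 Å. What do the phosphorus atoms do meanwhile? Pd3-P4 runs from 2.22 Å in the reactant form to 2.31 Å in the transition state and to 2.34 Å in the product form, while Pd3-P6 is 2.34 Å in the reactant form, 2.27 Å at the saddle and 2.23 Å in the product form.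

OrbMol v2 was fitted to ωB97M-V/def2-TZVPD; a small network taught at that level on similar steps corrected the electronic energies. Now the energy profile of the step. Gas-phase electronic energy is meant, counted from the starting minimum. This step has a barrier that comes to 7.0 kcal/mol. One initial conformer lies behind the barrier. Counted from the start, the final form is 4.0 kcal/mol higher. In one direction, forward or back, the barrier lies near the method's error. Electronic energies hold no zero-point energy, while a hydrogen moves in this step. The other steps of the cycle were left out.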